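`COC(=O)[C@:5]12[C@@H](CC#N)C[C@H:6]([CH:7]=[CH:4]1)[O:8][C:3]2=O`

A: C5 carries the ester group, and the ring carbon next to it carries the cyanomethyl group. C3 is a carbonyl carbon bonded to C5 and to O8, and O8 is bonded to C6. The double bond C4-C7 joins C5 to C6.

B: Draw the step.

A: As drawn, it runs `COC(=O)[C@:5]12[C@@H](CC#N)C[C@H:6]([CH:7]=[CH:4]1)[O:8][C:3]2=O>>COC(=O)[C:5]1=[CH:4][CH:7]=[CH:6]C[C@@H]1CC#N.O=[C:3]=[O:8]`.

A: As drawn, from left to right, this step is a retro-Diels-Alder loss of carbon dioxide from the bicyclic adduct of a 2-pyrone and an alkene.

B: What changes in the bonds?

A: C5-C3 and C6-O8 break. O8-C3 rises to a double bond, C5-C4 and C7-C6 each rise to a double bond, and C4-C7 drops to a single bond.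

B: Then the barrier. Which number do we mean by it? How far does that number move from one kind of energy to the next, and from one level to the next?

A: The level is ωB97M-V/def2-TZVP//B3LYP-D3(BJ)/def2-SVP in the gas phase and the energies are given in electronic energy, unless something else is named; a barrier is counted from the reactant at its lowest located minimum. For this saddle point the calculation gives a 35.3 kcal/mol barrier in electronic energy above the reactant at its lowest located minimum at ωB97M-V/def2-TZVP//B3LYP-D3(BJ)/def2-SVP in the gas phase.

B: And with zero-point energy?

A: The step has a 32.8 kcal/mol barrier in electronic energy with zero-point energy above the reactant at its lowest located minimum at ωB97M-V/def2-TZVP//B3LYP-D3(BJ)/def2-SVP in the gas phase. Going from electronic energy to electronic energy with zero-point energy at B3LYP-D3(BJ)/def2-SVP in the gas phase lowers the barrier, counted from the reactant at its lowest located minimum, by 2.5 kcal/mol.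

B: Enthalpy?

A: Here the saddle point stands at a 33.2 kcal/mol barrier in enthalpy above the reactant at its lowest located minimum at ωB97M-V/def2-TZVP//B3LYP-D3(BJ)/def2-SVP in the gas phase. Going from electronic energy to enthalpy at B3LYP-D3(BJ)/def2-SVP in the gas phase lowers the barrier, counted from the reactant at its lowest located minimum, by 2.1 kcal/mol.

B: And the next kind along?

A: The harmonic treatment yields a 32.4 kcal/mol barrier in free energy (harmonic, 1 atm) above the reactant at its lowest located minimum at ωB97M-V/def2-TZVP//B3LYP-D3(BJ)/def2-SVP in the gas phase. Going from electronic energy to free energy (harmonic, 1 atm) at B3LYP-D3(BJ)/def2-SVP in the gas phase lowers the barrier, counted from the reactant at its lowest located minimum, by 2.9 kcal/mol.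

B: What does the treatment of low modes after Grimme do?

A: Each vibration's entropy is placed between that of a harmonic oscillator and that of a free rotor, the softer the vibration the closer to the rotor, while zero-point energy and enthalpy stay harmonic. With it the step has a 32.4 kcal/mol barrier in free energy (low modes after Grimme, 1 atm) above the reactant at its lowest located minimum at ωB97M-V/def2-TZVP//B3LYP-D3(BJ)/def2-SVP in the gas phase.

B: And the standard state?

A: At the other standard state the two treatments give a 32.4 kcal/mol barrier in free energy (harmonic, 1 M) above the reactant at its lowest located minimum at ωB97M-V/def2-TZVP//B3LYP-D3(BJ)/def2-SVP in the gas phase and a 32.4 kcal/mol barrier in free energy (low modes after Grimme, 1 M) above the reactant at its lowest located minimum at ωB97M-V/def2-TZVP//B3LYP-D3(BJ)/def2-SVP in the gas phase.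

B: Now keep the geometries and change the level. What does each give?

A: With the saddle point and the minima on both sides kept as optimised at B3LYP-D3(BJ)/def2-SVP, the barrier in electronic energy above the reactant at its lowest located minimum in the gas phase comes to 28.3 kcal/mol at B3LYP-D3(BJ)/def2-SVP, 34.9 kcal/mol at M06-2X/6-311+G(d,p), 35.6 kcal/mol at M06-2X/def2-TZVP, 32.8 kcal/mol at ωB97X-D/6-311+G(d,p) and 35.3 kcal/mol at ωB97M-V/def2-TZVP.

B: And each shift against the level of the geometries?

A: Set against B3LYP-D3(BJ)/def2-SVP, M06-2X/6-311+G(d,p)//B3LYP-D3(BJ)/def2-SVP raises the barrier, counted from the reactant at its lowest located minimum, by 6.6 kcal/mol, both in electronic energy in the gas phase. In turn, set against B3LYP-D3(BJ)/def2-SVP, M06-2X/def2-TZVP//B3LYP-D3(BJ)/def2-SVP raises the barrier, counted from the reactant at its lowest located minimum, by 7.3 kcal/mol, both in electronic energy in the gas phase. And set against B3LYP-D3(BJ)/def2-SVP, ωB97X-D/6-311+G(d,p)//B3LYP-D3(BJ)/def2-SVP raises the barrier, counted from the reactant at its lowest located minimum, by 4.5 kcal/mol, both in electronic energy in the gas phase.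

B: Where does the step lead?

A: The step ends with a reaction energy in electronic energy between the minima at the two ends of the path at ωB97M-V/def2-TZVP//B3LYP-D3(BJ)/def2-SVP in the gas phase that comes to -10.5 kcal/mol. It also shows a reaction energy in electronic energy between the minima at the two ends of the path at B3LYP-D3(BJ)/def2-SVP in the gas phase that comes to -15.1 kcal/mol.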